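`C[Si](C)(C)[C@@H:2]1[C:3](=O)[CH:7]=[C:9]1F`

A trimethylsilyl group and a hydrogen sit on C2, a fluorine sits on C9, a hydrogen sits on C7, and C3 carries the carbonyl oxygen. The reaction as drawn is `C[Si](C)(C)[C@@H:2]1[C:3](=O)[CH:7]=[C:9]1F>>C[Si](C)(C)/[CH:2]=[C:9](\F)[CH:7]=[C:3]=O`. The ring on the left has four atoms. C3 stands between C2 and C7, and C9 links C7 back to C2. C3-C2 breaks, so the chain on the right runs C2, C9, C7, C3, with the oxygen at its far end. C9-C2 rises to a double bond, C3-C7 rises to a double bond, and C7-C9 drops to a single bond. The trimethylsilyl group stays on C2 and the fluorine stays on C9. As drawn, from left to right, this step is an electrocyclic ring opening of a cyclobutenone to a vinylketene.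

The forecaster pictured the two ends of the breaking bond rotating in a conrotatory sense as C3-C2 stretched. The forecaster reasoned that the trimethylsilyl group should turn outward, away from the ketene chain. The forecaster took that outward turn to be what lets the carbon-silicon bond stabilize the transition state, which is probably mistaken: a silyl group's orbital effect, as known from cyclobutene openings, favors the inward turn. The forecaster expected the fluorine on C9 to have a small effect on the barrier. The forecaster argued that an unsubstituted cyclobutenone would serve as the reference and that the silyl group would bring the barrier somewhat below it. The forecaster concluded that the transition state would be central and that the path would run in a single stage.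

Now the calculation. Energies are given in electronic energy at B3LYP-D3(BJ)/def2-SVP in the gas phase, unless something else is named, and a barrier is counted from the minimum at the reactant end of the path. Throughout, bond orders are Wiberg bond orders in the IAO basis.

The bond to look at along the path is C3-C2, which links the carbonyl carbon to the carbon that bears silicon. 5% into the stretch of the path in which the bonds change, the electronic energy at B3LYP-D3(BJ)/def2-SVP in the gas phase stands at 8.2 kcal/mol above the minimum at the reactant end of the path; C3-C2 is 1.66 Å long (bond order 0.84).

Where does the transition state lie? The transition state comes at 59% of the stretch of the path in which the bonds change. The blind forecast that the transition state would be central holds: judged by how far the bond changes have come, the transition state is central.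

How high does it stand? The calculation gives a barrier of 20.8 kcal/mol in electronic energy above the minimum at the reactant end of the path at B3LYP-D3(BJ)/def2-SVP in the gas phase. Beside it stands a barrier of 23.9 kcal/mol in electronic energy above the minimum at the reactant end of the path at ωB97M-V/def2-TZVP//B3LYP-D3(BJ)/def2-SVP in the gas phase. The blind forecast of 25.0 kcal/mol for the barrier in electronic energy above the minimum at the reactant end of the path at B3LYP-D3(BJ)/def2-SVP in the gas phase came out 4.2 kcal/mol too high.

Back to C3-C2 at the saddle point. 59% into the stretch of the path in which the bonds change, the electronic energy at B3LYP-D3(BJ)/def2-SVP in the gas phase stands at 20.8 kcal/mol above the minimum at the reactant end of the path; C3-C2 is 2.13 Å long (bond order 0.42). At 59% of that stretch the path is not yet at its end: the energy there lies 24.8 kcal/mol above the minimum at the product end of the path. The step has a reaction energy in electronic energy between the minima at the two ends of the path at B3LYP-D3(BJ)/def2-SVP in the gas phase that comes to -4.0 kcal/mol.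

How many stages does the path have? The blind forecast that the path would run in one stage holds: the path has a single stage.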